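`C[C@:8]1(c2cc(F)cc(F)c2)[CH:5]=[CH:2][O:4]1>>C/[C:8](c1cc(F)cc(F)c1)=[CH:5]/[CH:2]=[O:4]`

`C[C@@:8]1(c2c(F)c(F)c(F)c(F)c2F)[CH:5]=[CH:2][O:4]1>>C/[C:8](c1c(F)c(F)c(F)c(F)c1F)=[CH:5]/[CH:2]=[O:4]`

The two reactions drawn here belong to one class: read from left to right, each is a four-electron ring opening of a 2H-oxete.

The single change between the two structures is the aryl group on C8. In the 3,5-difluorophenyl member that group is a phenyl ring with fluorine on the two positions meta to its link with C8 and hydrogen on the other three; in the pentafluorophenyl member fluorine stands on each of the five open ring positions. Each reactant is a four-membered ring of one oxygen and three carbons, and that ring holds one carbon-carbon double bond. The ring runs from O4 to C2, from C2 to C5, from C5 to C8 and from C8 back to O4, with the double bond between C2 and C5. C2 and C5 each carry one hydrogen; C8 is the saturated ring carbon and carries a methyl group in addition to the aryl group. In both reactions one bond breaks, O4-C8, and no bond forms as drawn. C2-C5 drops to a single bond. C5-C8 rises to a double bond, and O4-C2 rises to a double bond. C8, the atom that bears the changed group, is thus one of the two atoms of the breaking bond. Each product is an open-chain unsaturated aldehyde: C2 is the aldehyde carbon, and C8 keeps the methyl and aryl groups at the other end of the chain.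

The numbers compared are electronic energies in the gas phase; the energies at both levels rest on the geometries optimised at B3LYP-D3(BJ)/def2-SVP; a barrier means, for both members, the height above the reactant at its lowest located minimum; two barriers that lie 1.0 kcal/mol or less apart count as too close to call.

The barriers at B3LYP-D3(BJ)/def2-SVP are 22.3 kcal/mol for the 3,5-difluorophenyl member and 23.9 kcal/mol for the pentafluorophenyl member; the gap is 1.6 kcal/mol, and the lower barrier is the 3,5-difluorophenyl member's.

The 3,5-difluorophenyl member's barrier stands at 19.8 kcal/mol and the pentafluorophenyl member's at 21.9 kcal/mol at B3LYP-D3(BJ)/def2-TZVP: the two lie 2.1 kcal/mol apart, and the 3,5-difluorophenyl member has the lower barrier.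

The barriers move by -2.5 kcal/mol for the 3,5-difluorophenyl member and by -2.0 kcal/mol for the pentafluorophenyl member between B3LYP-D3(BJ)/def2-SVP and B3LYP-D3(BJ)/def2-TZVP: the gap (the pentafluorophenyl member's barrier less the 3,5-difluorophenyl member's) goes from +1.6 kcal/mol to +2.1 kcal/mol and so moves by 0.5 kcal/mol.

Taking the counted pairs of the class together, 368 pairs of 264 reactions, by size, the median move is 1.8 kcal/mol for a barrier and 0.3 kcal/mol for a gap, and eight gaps of ten move by 0.6 kcal/mol or less; among the 296 pairs with a called gap at B3LYP-D3(BJ)/def2-SVP the order is the same at B3LYP-D3(BJ)/def2-TZVP for 291, the other way round for none and too close to call for 5; this pair is one of those counted.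

As for a further pair of this class, the gap at B3LYP-D3(BJ)/def2-SVP carries over to B3LYP-D3(BJ)/def2-TZVP as it is, within 0.6 kcal/mol in eight cases of ten; against a gap's 0.3 kcal/mol, a barrier's own median move is 1.8 kcal/mol: twice as much or more; none of these numbers says how accurate either level is.

The gap of this pair moves by 0.5 kcal/mol, which lies within the 0.6 kcal/mol that covers eight cases of ten; the order of the two holds, with the 3,5-difluorophenyl member the lower at B3LYP-D3(BJ)/def2-SVP as at B3LYP-D3(BJ)/def2-TZVP.

How often such an estimate holds was counted on some computed cases of the class; for further cases it may hold less often.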